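A: In `c1c(cccc1)C1(O[C@@H]([C@@H]([N:9](CC)CCC[CH2:4][Br:3])C)CO1)c1ccccc1>>O1C(c2ccccc2)(O[C@@H]([C@H](C)[N+:9]2(CC)CCC[CH2:4]2)C1)c1ccccc1.[Br-:3]`, N9-C4 forms and C4-Br3 breaks. In kind, the step is a ring closure in which an amine displaces bromide from its own chain.

B: What sits on the two reacting atoms?

A: C4 is the methylene end of the chain and bears the bromine. N9 bears an ethyl group, that chain and a branched carbon with a methyl group. That branched carbon joins a ring of five atoms, two of them oxygen, and two phenyl groups stand on the ring carbon between the oxygens.

B: Are the oxygens or the phenyl groups attached to either reacting atom?

A: No. Only the branched carbon links that ring to N9.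

B: What does the product look like?

A: The product holds a new ring of five atoms. Its nitrogen carries a formal positive charge, and bromide stands apart as an anion.

B: How far apart are N9 and C4 in the transition structure, and how long is C4-Br3 there?

A: The computation returns a C4-Br3 length of 1.96 Å at the start of the path, and the saddle point shows N9-C4 of length 2.03 Å and C4-Br3 at 2.55 Å at the saddle point. Beside these stands N9-C4 measuring 1.54 Å at the path's product end.

B: Can we put a second measure on those two bonds?

A: Here Wiberg bond orders were taken from GFN2-xTB. The saddle point has a bond order of 0.35 for N9-C4 in the transition state and a bond order of 0.52 for C4-Br3.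

B: How high is the climb?

A: The measure is gas-phase electronic energy, from the reactant-side minimum, unless noted. The source of the geometries and energies is the neural network potential OrbMol v2. This step has a barrier of 22.2 kcal/mol. The path began from a single initial conformer.

B: And where does the step finish?

A: It carries a 7.4 kcal/mol reaction energy, between the two end minima, with the products still together as an ion pair. The potential mimics ωB97M-V in def2-TZVPD. The reaction energy is uphill only because nothing solvates the ions in the gas phase: in a polar solvent such a ring closure runs downhill, to the ammonium salt.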